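`CC(=O)[CH:9]=[N+:7]=[N-:1].CCC[C:8]#[N:3]`

C9-C8 and N1-N3 are the two bonds to make in `CC(=O)[CH:9]=[N+:7]=[N-:1].CCC[C:8]#[N:3]>>CCC[C:8]1=[N:3][N:1]=[N:7][C@H:9]1C(C)=O`. No bond is drawn as breaking outright: C9-N7 drops to a single bond, and C8-N3 is a triple bond on the left and a double bond on the right.

As drawn, from left to right, this step is a 1,3-dipolar cycloaddition of a diazo compound to a nitrile.

Partner A is `CC(=O)[CH:9]=[N+:7]=[N-:1]`, which bears N1, N7 and C9, and partner B is `CCC[C:8]#[N:3]`, which bears N3 and C8. Look at what sits on the reacting atoms: C9 carries a hydrogen and an acetyl group, C8 carries a propyl chain, and N1 and N3 are bare nitrogen ends. The new ring holds five atoms: C8, N3, N1, N7 and C9.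

How close do the two pairs of atoms stand at the saddle point? The optimised structure has C9-C8 at 1.97 Å and N1-N3 at 2.18 Å at the transition state. For comparison, the finished ring has C9-C8 measuring 1.50 Å at the product end of the path and N1-N3 measuring 1.44 Å.

Bond orders are Wiberg bond orders in the IAO basis, at B3LYP-D3(BJ)/def2-SVP. How far has each new bond come? The bond order of N1-N3 at the transition state, 0.34, is smaller than that of C9-C8, 0.46. In terms of progress, C9-C8 has made 46% of its change in bond order at the transition state, and N1-N3 has made 32% of its change in bond order. Where does that leave the saddle point between reactants and product? The transition state is early. Does the path pause anywhere on the way? Along the path the bonds change in one stage.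

Which filled orbital meets which empty one across the smaller gap? The gap from the HOMO of partner A to the LUMO of partner B at B3LYP-D3(BJ)/def2-SVP, 7.4 eV, is larger than the gap from the HOMO of partner B to the LUMO of partner A at B3LYP-D3(BJ)/def2-SVP, 6.7 eV.

What follows is free energy (harmonic, 1 M) at B3LYP-D3(BJ)/def2-TZVP on geometries from B3LYP-D3(BJ)/def2-SVP in the gas phase wherever nothing else is named, with each barrier counted from the separated molecules. What does it cost to bend each partner into the saddle-point shape? The electronic distortion energy of partner B at B3LYP-D3(BJ)/def2-SVP in the gas phase, 14.5 kcal/mol, is smaller than that of partner A, 28.9 kcal/mol. What comes back once the bent partners meet? The calculation gives an electronic interaction energy of -21.8 kcal/mol between the two distorted partners at the transition state at B3LYP-D3(BJ)/def2-SVP in the gas phase.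

How high is the whole climb, then? The step needs a barrier of 38.1 kcal/mol in free energy (harmonic, 1 M) above the separated molecules at B3LYP-D3(BJ)/def2-TZVP//B3LYP-D3(BJ)/def2-SVP in the gas phase. And where does it end? The step closes with a reaction energy of 16.2 kcal/mol in free energy (harmonic, 1 M) between the separate, relaxed molecules of the two sides at B3LYP-D3(BJ)/def2-TZVP//B3LYP-D3(BJ)/def2-SVP in the gas phase. B3LYP-D3(BJ)/def2-TZVP puts this step's reaction energy too high: on the same geometries ωB97M-V/def2-TZVP gives +7.8 kcal/mol in free energy.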